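`C1CC[C:3](=[CH2:5])[C:9](=[CH2:8])C1.C[C:2](C)=[S:7]`

Two methyl groups sit on the thiocarbonyl carbon C2 in the reaction as drawn, `C1CC[C:3](=[CH2:5])[C:9](=[CH2:8])C1.C[C:2](C)=[S:7]>>C[C:2]1(C)[CH2:8][C:9]2=[C:3](CCCC2)[CH2:5][S:7]1`. The step drawn here, read from left to right, is a hetero-Diels-Alder reaction of a diene with a thiocarbonyl compound. Two molecules stand on the left. The diene `[CH2:8]=[C:9]1CCCC[C:3]1=[CH2:5]` has a six-membered carbon ring with two exocyclic methylene groups on neighbouring ring atoms. C5 is the methylene carbon on C3 and C8 the methylene carbon on C9, and each of these two termini carries two hydrogens. C3 and C9 are ring carbons joined to each other by a single bond as drawn, and each has a ring methylene as its third neighbour. The second reactant, `C[C:2](C)=[S:7]`, is a thioketone whose sulfur S7 carries no substituent and is joined to C2 by a double bond. One molecule stands on the right, `C[C:2]1(C)[CH2:8][C:9]2=[C:3](CCCC2)[CH2:5][S:7]1`, with two six-membered rings sharing one bond, one ring all carbon and the other holding one sulfur atom. Two bonds form: C8-C2 joins a methylene carbon of the diene to the thiocarbonyl carbon, and C5-S7 joins the other methylene carbon to sulfur. C3-C5 drops to a single bond, C8-C9 drops to a single bond, and C2-S7 drops to a single bond. C9-C3 rises to a double bond and is the bond that the two rings share. Electronic energies in the gas phase are used throughout; by reaction energy is meant the difference between the separate, relaxed molecules of the two sides; both levels are run on one set of geometries, from B3LYP-D3(BJ)/def2-SVP. At M06-2X/def2-TZVP this step's reaction energy is -39.1 kcal/mol; at ωB97M-V/def2-TZVP it is -40.6 kcal/mol: the reaction energy shifts by -1.5 kcal/mol. Over 160 counted steps of this class, shifts run from -4.3 kcal/mol to -1.4 kcal/mol in eight cases of ten, with a median of -2.8 kcal/mol; this step is among those counted and lies inside that span. As to a further step of the class, the class's rule gives that step's reaction energy at ωB97M-V/def2-TZVP as the one at M06-2X/def2-TZVP less 2.8 kcal/mol, give or take 1.5 kcal/mol, as far as that span reaches from the median; the margin tells how well the one level can stand in for the other in this class, not how accurate either is; in this class the margin exceeds half of the median shift (1.5 kcal/mol against 2.8 kcal/mol): eight of ten counted steps shift the same way, by anything from -4.3 kcal/mol to -1.4 kcal/mol, so the rule gives the direction rather than the size. This step by the rule: -39.1 kcal/mol less 2.8 kcal/mol comes to -41.9 kcal/mol, against -40.6 kcal/mol at ωB97M-V/def2-TZVP, 1.3 kcal/mol away, inside the margin; without the median shift the two values lie 1.5 kcal/mol apart.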